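Start with me at the reactant end, where the two molecules are still whole. One is `C=C[C:7]#[N+:6][O-:3]`: a vinyl group on C7, then C7 drawn with a triple bond to N6, and N6, carrying the formal positive charge, bonded to the negatively charged O3. The other is `CN(C)/[CH:2]=[CH:1]/C#N`: an alkene in which C2 bears the dimethylamino group and C1 bears the cyano group. The product is `C=C[C:7]1=[N:6][O:3][C@@H:1](C#N)[C@@H:2]1N(C)C`.

What has to happen to get there? Read it off the drawings. C7-C2 forms and O3-C1 forms, two new bonds. C7-N6 drops to a double bond, and C2-C1 drops to a single bond. The ring of the product runs through C7, N6, O3, C1 and C2, so it has five members. You can also see where the substituents end up: the dimethylamino carbon is joined to the carbon end of the first molecule, the cyano carbon to its oxygen end.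

That leaves you with three questions. How high is the climb? Where on the path does the transition state lie? And how do the two new bonds stand at the points we visit?

Two conventions, and then we walk. For the energies, energies are given in electronic energy at B3LYP-D3(BJ)/def2-SVP in the gas phase, unless something else is named, and a barrier is counted from the complex of the two partners. For the electronic bookkeeping, the charges are IAO charges and the bond orders are of Wiberg's kind, in the IAO basis.

Now step onto the path and look at the two gaps that must close, carbon to carbon and oxygen to carbon. In the calculation, 25% into the stretch of the path in which the bonds change, the electronic energy at B3LYP-D3(BJ)/def2-SVP in the gas phase stands at 27.2 kcal/mol above the complex of the two partners; C7-C2 is 2.19 Å long (bond order 0.24), O3-C1 is 2.38 Å long (0.14).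

Where is the top from here? The calculation finds that the transition state comes at 37% of the stretch of the path in which the bonds change, and judged by how far the bond changes have come, the transition state is early. How do the two new bonds compare there? The computed bond orders say that at the transition state, O3-C1 is less advanced than C7-C2. Is there any resting place along the way? As computed, the path has a single stage.

Go on past the summit and look at the same two contacts again, length and bond order side by side. On this stretch, 75% into the stretch of the path in which the bonds change, the electronic energy at B3LYP-D3(BJ)/def2-SVP in the gas phase stands at 11.1 kcal/mol above the complex of the two partners; C7-C2 is 1.62 Å long (bond order 0.87), O3-C1 is 1.91 Å long (0.63).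

You still want the height of the summit itself. The path we have just walked has a barrier of 28.8 kcal/mol in electronic energy above the complex of the two partners at B3LYP-D3(BJ)/def2-SVP in the gas phase. Taking the same geometries to the second method yields a barrier of 30.9 kcal/mol in electronic energy above the complex of the two partners at ωB97M-V/def2-TZVP//B3LYP-D3(BJ)/def2-SVP in the gas phase.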